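As drawn, `CC(=O)O[C:5]1=[CH:2][C@H:3](C)[S:9](=O)(=O)[CH2:7]1>>CC(=O)O[C:5](/[CH:2]=[CH:3]\C)=[CH2:7].O=[S:9]=O` carries an acetoxy group on C5, a methyl group on C3 and two oxo oxygens on S9, with one hydrogen on each of C2 and C3 and two hydrogens on C7. The reactant is a five-membered ring of four carbons and one sulfur, read round as C5, C2, C3, S9 and C7. The one carbon-carbon double bond of that ring joins C5 to C2. C3 is a stereocentre and stands between C2 and S9, while C7 is a methylene group between S9 and C5. The acetoxy group therefore sits on an alkene carbon whose ring neighbours are C2 and C7, and the methyl group sits on the sulfur-bound carbon next to C2.

As drawn, from left to right, this step is a cheletropic loss of sulfur dioxide from a 3-sulfolene to a diene.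

Sulfur leaves the ring through two bonds. C3-S9 breaks, and C7-S9 breaks in the same step. S9 departs with both of its oxygens as sulfur dioxide, the second product, and the five-membered ring is gone. Three carbon-carbon bonds among the four remaining carbons then change their order. C3-C2 rises to a double bond, C5-C7 rises to a double bond, and C2-C5 drops to a single bond. No new bond joins two atoms that were unbonded in the reactant. The four carbons stay linked in the sequence C7, C5, C2, C3, now as an open chain in which the C2-C5 single bond stands between two double bonds. In the diene, C7 is a methylene end and C3 is the opposite end, still bearing its methyl group. The acetoxy group stays on C5, now an inner carbon of the chain, with C2 as the other inner carbon. The methyl group and C5 are drawn on the same side of the double bond between C2 and C3, and C3 has ceased to be a stereocentre. The acetyl part of the ester stands unchanged on both sides of the reaction.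

How far a bond has come means the share that it has made of its change in Wiberg bond order between the path's two ends; energies are electronic, at B3LYP-D3(BJ)/def2-SVP, in the gas phase, counted from the minimum at the reactant end of the path. This step's barrier is 22.8 kcal/mol and its reaction energy +1.2 kcal/mol. The saddle point in numbers: C3-S9 2.45 Å (bond order 0.27) and C7-S9 2.26 Å (bond order 0.38). On the mean the two breaking bonds have come 57% of their way at the saddle point; the 408 steps of its class computed alike show a median of 54%, eight of ten between 50% and 58%: this step lies at the upper edge of that span, within a point of its end. Up to a reaction energy of +1.1 kcal/mol, their median, these steps make up the half with the lower reaction energies, with saddle points at a median of 54%; the other half at 55%: within a point of each other: in this class the two halves do not part; this step is of the half with the higher reaction energies. Three classes computed alike, in the order of their median reaction energies, each with that median and with the median of how far the bonds have come at its saddle points: an intramolecular Diels-Alder reaction, 166 steps: -36.3 kcal/mol, 35%; a loss of carbon dioxide from a beta-lactone ([2+2] cycloreversion to an alkene), 142 steps: -14.7 kcal/mol, 59%; this step's class, 408 steps: +1.1 kcal/mol, 54%. On a next step of this step's class allow for 4 points to either side of the class's median: eight of ten or more of its steps lie within that. With the geometries unchanged, a better level, ωB97M-V/def2-TZVP, gives this step a barrier of 37.3 kcal/mol and a reaction energy of +14.7 kcal/mol. At ωB97M-V/def2-TZVP the median reaction energy for this step's class would be about +14 kcal/mol in place of +1.1 kcal/mol.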